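A: Start with the reactant as drawn, `C=[C:8](C[NH:7][CH:2]=O)[O:9]N`. C8 is an alkene carbon that carries a terminal methylene group, the oxygen O9 and a methylene link to N7. O9 bears an amino group. N7 carries one hydrogen and the formyl carbon C2.

B: And the products?

A: `C=[C:8]1C[NH:7]1` and `N[O:9][CH:2]=O`. N7-C8 forms and closes a three-membered ring that keeps the exocyclic double bond. C2-O9 forms, which hands the formyl group to oxygen. C8-O9 breaks and N7-C2 breaks. The reacting atoms N7, C2, O9 and C8 make a ring of four atoms at the transition state.

B: What would somebody say who had only these drawings?

A: The forecaster reasoned that the formyl carbon is the electrophilic centre and, mistakenly, that O9 is a good nucleophile, when this neutral enol-ether-type oxygen is a poor one. It expected O9 to bond to C2 at the start, and it expected the amide-type bond from N7 to C2 to give way only afterwards. The forecaster thought that attack of nitrogen on the oxygen-bearing alkene carbon is unfavourable on its own, so ring closure should be dragged along at the end.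

B: So two phases within one transition state?

A: The forecaster pictured a path in two stages, with the new carbon-oxygen bond expected to fill one stage and ring closure with the two departures expected to fill the other. It judged the exchange of bonds to be uphill, so the transition state should be late. The forecaster argued that poor overlap in a four-centre arrangement and the building of a small ring should cost a good deal of energy.

B: Then follow the path. Conventions before anything else.

A: For the energies, the level is B3LYP-D3(BJ)/def2-SVP in the gas phase and the energies are given in electronic energy, unless something else is named; a barrier is counted from the minimum at the reactant end of the path. For the bonds, by bond order is meant the Wiberg bond order in the IAO basis.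

B: Where do the four reacting atoms stand near the reactant end of the stretch?

A: Look at the two contacts that are to become bonds and at the two old bonds: at 24% of the stretch of the path in which the bonds change the electronic energy at B3LYP-D3(BJ)/def2-SVP in the gas phase is 69.3 kcal/mol above the minimum at the reactant end of the path, with N7-C8 at 1.94 Å (bond order 0.19), C2-O9 at 1.98 Å (0.22), C8-O9 at 1.73 Å (0.74), N7-C2 at 1.42 Å (1.04).

B: How high is the top?

A: The calculation finds a 92.1 kcal/mol barrier in electronic energy above the minimum at the reactant end of the path at B3LYP-D3(BJ)/def2-SVP in the gas phase. A single-point energy on the same geometry yields a 93.8 kcal/mol barrier in electronic energy above the minimum at the reactant end of the path at ωB97M-V/def2-TZVP//B3LYP-D3(BJ)/def2-SVP in the gas phase.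

B: Against the estimate from the drawings?

A: On the height, the blind forecast of 50.0 kcal/mol for the barrier in electronic energy above the minimum at the reactant end of the path at B3LYP-D3(BJ)/def2-SVP in the gas phase was 42.1 kcal/mol too low.

B: Where on the stretch does that top sit?

A: In the computed path the transition state comes at 42% of the stretch of the path in which the bonds change. The blind forecast that the transition state would be late does not hold: judged by how far the bond changes have come, the transition state is central.

B: Which bonds go early? Take the ring closure and the acyl transfer.

A: As for the sequence, along the path N7-C8 changes before C2-O9. The forecast that ring closure would come at the end, after C2-O9 had formed, does not hold. On the breaking side, along the path N7-C2 lags behind C8-O9.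

B: And the pair at the formyl carbon that the reasoning began with?

A: Concerning those two bonds, the blind forecast that C2-O9 would change before N7-C2 along the path has the numbers leaning in its favour: they put C2-O9 ahead, though not by enough on every measure for a firm call.

B: Does the path divide?

A: The forecast that the path would run in two stages does not hold: along the path the bonds change in one stage.

B: Then the product end. What should I look at there?

A: Look at the ring bond at N7, the new ester-type bond at C2, and the two separations between the fragments: at 99% of the stretch of the path in which the bonds change the electronic energy at B3LYP-D3(BJ)/def2-SVP in the gas phase is 52.3 kcal/mol above the minimum at the reactant end of the path, with N7-C8 at 1.39 Å (bond order 1.04), C2-O9 at 1.37 Å (1.04), C8-O9 at 2.69 Å (0.00), N7-C2 at 2.15 Å (0.16).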